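Student: What joins to what when these two molecules become one ring?

Tutor: Let us read it off the drawing, `[CH:1]#[N+:6][NH-:4].COC(=O)[C:9]#[C:8]C(F)(F)F>>COC(=O)[c:9]1[nH:4][n:6][cH:1][c:8]1C(F)(F)F`. As drawn, from left to right, this step is a 1,3-dipolar cycloaddition of a nitrile imine to an alkyne. Start with what sits on the reacting atoms. The nitrile imine is a chain of three heavy atoms, with C1 at one end, N4 at the other and N6 in the middle. C1 carries one hydrogen, and N4 carries one hydrogen as well. N6 bears a positive formal charge and N4 a negative one. In the alkyne, C8 and C9 are joined by a triple bond, and neither of them carries a hydrogen. C9 bears a methyl ester group, and C8 bears a trifluoromethyl group. On the product side there is one molecule, a pyrazole: a five-membered ring with the atoms N4, N6, C1, C8 and C9 in turn. Two bonds are new. C1-C8 forms between the carbon end of the nitrile imine and the carbon with the trifluoromethyl group, and N4-C9 forms between the nitrogen end and the carbon with the ester group. C1-N6 and C8-C9 are drawn triple on the left and stand as ring bonds on the right. Both formal charges are gone, and the product as drawn has none. A reaction energy here is the product side's energy less the reactant side's, taken between the separate, relaxed molecules of the two sides; throughout this class two molecules become one; everything here is at B3LYP-D3(BJ)/def2-SVP in the gas phase, the geometries and harmonic frequencies too. This step has an electronic reaction energy of -123.4 kcal/mol; with zero-point energy it stands at -116.7 kcal/mol: a correction of +6.7 kcal/mol. Zero-point energy is what vibrations hold even at absolute zero; where two molecules join, part of their translation and rotation turns into new vibrations, which add to the product side's zero-point energy. Across all classes, over 22,029 computed steps in which two molecules become one (none larger than 28 non-hydrogen atoms), the corrections centre on a median of +4.5 kcal/mol, with four in five between +3.4 kcal/mol and +5.6 kcal/mol; where no class is known, add 4.5 kcal/mol to the electronic reaction energy and keep a margin of 1.1 kcal/mol. That count is mostly of cycloadditions, though, and a whole class of any kind can lie outside its margin. Set apart as this class, 384 counted steps show a median correction of +5.8 kcal/mol, with +5.3 kcal/mol to +7.0 kcal/mol for four in five; the step told here stands inside that range. To estimate the reaction energy with zero-point energy of a further step of this class, add 5.8 kcal/mol to its electronic reaction energy and allow 1.2 kcal/mol, that range's farthest reach from its median; the margins told here describe the correction's spread, not the reaction energy's accuracy. Here the rule by the count of molecules yields -118.9 kcal/mol and the calculation -116.7 kcal/mol: a gap of 2.2 kcal/mol, outside that rule's margin of 1.1 kcal/mol. Worked with the class's median, -123.4 kcal/mol plus 5.8 kcal/mol comes to -117.6 kcal/mol, 0.9 kcal/mol from the computed -116.7 kcal/mol, inside the class's margin of 1.2 kcal/mol; the nearer estimate is the class's.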